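The ethyl member is drawn as `CC/[CH:5]=[N+:2](/C)[CH2-:8].C[C:9](C)=[CH2:6]>>CC[C@@H:5]1[N:2](C)[CH2:8][C:9](C)(C)[CH2:6]1`, and the hydrogen member as `C[N+:2](=[CH2:5])[CH2-:8].C[C:9](C)=[CH2:6]>>C[N:2]1[CH2:5][CH2:6][C:9](C)(C)[CH2:8]1`. One class holds both reactions shown: taken from left to right as drawn, either one is a 1,3-dipolar cycloaddition of an azomethine ylide to an alkene.

One thing separates the two drawings: C5 of the ethyl member carries an ethyl group where C5 of the hydrogen member carries a hydrogen. On the left-hand side of each reaction stand two molecules. One is the ylide, with a methyl group on N2, a double bond between N2 and C5, a positive charge on N2 and a negative charge on C8. The other is the alkene, with a double bond between its methylene end C6 and C9, and two methyl groups on C9. On the right-hand side stands one neutral molecule, a saturated ring of five atoms: N2, C5, C6, C9 and C8. The right-hand side has two bonds that the left-hand side lacks: C5-C6 and C8-C9 are new. C5-N2 drops to a single bond, C6-C9 drops to a single bond, and the two formal charges are gone. The changed group stands directly on C5, an atom whose bonds change. On the left-hand side, C5 is the double-bonded carbon of the ylide; on the right-hand side, it is a ring carbon bonded to N2 and C6.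

The reaction energies compared are electronic ones, for the gas phase; right-hand side less left-hand side, taken between the separate, relaxed molecules of the two sides: that is either member's reaction energy; structures are not part of the comparison: reactants and products are those optimised at B3LYP-D3(BJ)/def2-SVP for both levels; lower means further towards the negative; at 1.0 kcal/mol or less apart, two reaction energies are too close to call. The ethyl member has a reaction energy of -65.8 kcal/mol at B3LYP-D3(BJ)/def2-SVP, the hydrogen member one of -67.4 kcal/mol; the difference comes to 1.6 kcal/mol, and the lower value belongs to the hydrogen member. At ωB97M-V/def2-TZVP the reaction energy of the ethyl member is -70.4 kcal/mol and that of the hydrogen member -71.9 kcal/mol: the hydrogen member is lower in reaction energy by 1.5 kcal/mol. Run the hydrogen member's reaction forwards and the ethyl member's backwards, on paper: the energy of that exchange is the hydrogen member's reaction energy less the ethyl member's. From B3LYP-D3(BJ)/def2-SVP to ωB97M-V/def2-TZVP, -4.6 kcal/mol is the shift of the ethyl member's reaction energy and -4.5 kcal/mol that of the hydrogen member's; that takes the difference from -1.6 kcal/mol to -1.5 kcal/mol: a change of 0.1 kcal/mol. For 603 counted pairs from 487 reactions of the class, this change of level shifts a reaction energy by 6.5 kcal/mol and the difference within a pair by 0.8 kcal/mol, median sizes; in eight pairs out of ten the difference changes by at most 1.4 kcal/mol; a lower member is named at B3LYP-D3(BJ)/def2-SVP in 488 pairs; at ωB97M-V/def2-TZVP that member stays lower in 442, gives way in 2, and the call is too close in 44; this pair was itself counted for the class. In the case of one more pair from this class, the difference at B3LYP-D3(BJ)/def2-SVP serves as the estimate at ωB97M-V/def2-TZVP, to within 1.4 kcal/mol eight times out of ten; the lower member stays the lower in 442 of 488 pairs that can be ranked; a difference changes by 0.8 kcal/mol in the median, a reaction energy on its own shifts by 6.5 kcal/mol: at least twice as much; whether either level is right in itself, these counts do not say. The rule, applied to this pair, misses by 0.1 kcal/mol, within the 1.4 kcal/mol allowed; and the hydrogen member keeps the lower reaction energy from B3LYP-D3(BJ)/def2-SVP to ωB97M-V/def2-TZVP.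

How often such an estimate holds was counted on some computed cases of the class; for further cases it may hold less often.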